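In `N#CC[Se:6]CC#N.C1CC1[C:7](=[O:1])[O:3][OH:8]>>N#CC[Se:6](CC#N)=[O:8].C1CC1[C:7]([OH:1])=[O:3]`, Se6-O8 forms and H8-O1 forms, while O8-H8 breaks and O8-O3 breaks. Two new bonds stand against two lost ones, and the atom shared by three of these four bonds is O8.

What does each molecule bring to this exchange? The selenium atom Se6 stands between two methylene groups, and each of these carries a cyano group. In the other molecule, C7 carries a three-membered carbon ring, is doubly bonded to O1 and is singly bonded to O3. O3 is joined to O8, and O8 carries H8. Two oxygen atoms thus stand in a row in the chain from C7 to H8.

What has become of these atoms on the right-hand side? O8 is drawn doubly bonded to selenium, and the former H8 stands on O1. C7-O1 drops to a single bond, and O3-C7 rises to a double bond. The two oxygen atoms on C7 have traded roles: the one that carried the double bond now carries the hydrogen. The carbon ring and both cyano groups are drawn unchanged.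

The step drawn here, read from left to right, is an oxidation of a selenide to the selenoxide by a peracid.

Where do the structures of this path come from? The saddle point and the minima on both sides were optimised at B3LYP-D3(BJ)/def2-SVP, and every other level in this text is a single point on those geometries. Two questions are open: how high is the barrier at each level, and how far does each number lie from the one at the geometry's own level? Here the level is B3LYP-D3(BJ)/def2-SVP in the gas phase, energies are told in electronic energy and a barrier is measured from the separated molecules, save where something else is named.

How high is the barrier at the level of the geometries? The calculation finds an 8.9 kcal/mol barrier in electronic energy above the separated molecules at B3LYP-D3(BJ)/def2-SVP in the gas phase.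

What do the single points make of this saddle point? The one that comes next in the naming of the levels yields an 11.8 kcal/mol barrier in electronic energy above the separated molecules at B3LYP/6-31G(d)//B3LYP-D3(BJ)/def2-SVP in the gas phase. The second single point returns a 23.9 kcal/mol barrier in electronic energy above the separated molecules at M06-2X/6-31G(d)//B3LYP-D3(BJ)/def2-SVP in the gas phase. The third, with its own name and its own basis set, brings a 20.9 kcal/mol barrier in electronic energy above the separated molecules at ωB97M-V/def2-TZVP//B3LYP-D3(BJ)/def2-SVP in the gas phase.

Now the two ends of the step, each side taken as separate molecules. The level of the geometries assigns the step a reaction energy of -22.8 kcal/mol in electronic energy between the separate, relaxed molecules of the two sides at B3LYP-D3(BJ)/def2-SVP in the gas phase. The levels then come in the order used for the barriers, beginning with a reaction energy of -20.8 kcal/mol in electronic energy between the separate, relaxed molecules of the two sides at B3LYP/6-31G(d)//B3LYP-D3(BJ)/def2-SVP in the gas phase. Next stands a reaction energy of -18.3 kcal/mol in electronic energy between the separate, relaxed molecules of the two sides at M06-2X/6-31G(d)//B3LYP-D3(BJ)/def2-SVP in the gas phase. The third single point closes this series with a reaction energy of -26.5 kcal/mol in electronic energy between the separate, relaxed molecules of the two sides at ωB97M-V/def2-TZVP//B3LYP-D3(BJ)/def2-SVP in the gas phase.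

That leaves the second question, how far each barrier lies from the number at the level of the geometries. For the first single point, set against B3LYP-D3(BJ)/def2-SVP, B3LYP/6-31G(d)//B3LYP-D3(BJ)/def2-SVP raises the barrier, counted from the separated molecules, by 2.9 kcal/mol; both barriers are in electronic energy in the gas phase. For the second, set against B3LYP-D3(BJ)/def2-SVP, M06-2X/6-31G(d)//B3LYP-D3(BJ)/def2-SVP raises the barrier, counted from the separated molecules, by 15.0 kcal/mol; both barriers are in electronic energy in the gas phase. For the third, set against B3LYP-D3(BJ)/def2-SVP, ωB97M-V/def2-TZVP//B3LYP-D3(BJ)/def2-SVP raises the barrier, counted from the separated molecules, by 12.0 kcal/mol; both barriers are in electronic energy in the gas phase.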